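Take the step as drawn, `C[C@@H:9]1[CH:3]=[C:5](C2CCC2)[O:8]1>>C/[CH:9]=[CH:3]/[C:5](C1CCC1)=[O:8]`, and begin with the groups at the labelled atoms. C9 bears a methyl group and one hydrogen, and it is the one stereocentre of the reactant. C5 bears a cyclobutyl group. C3, which stands between them, bears one hydrogen. O8 bears no substituent: it links C5 and C9. The step drawn here, read from left to right, is a four-electron ring opening of a 2H-oxete.

What does the reactant look like as a whole? Count its oxygen-containing ring and you get four atoms: going round it you meet O8, C9, C3 and C5. Inside that ring C3 and C5 share a double bond, and C9 is the saturated ring carbon, joined by single bonds to O8 and to C3. The cyclobutyl group is a second ring of four atoms, all carbon, hanging on C5 by a single bond, and none of its bonds is on your list of changes.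

And which bonds are on that list? O8-C9 breaks, and it is the one bond that does. C5-C3 drops to a single bond. C3-C9 rises to a double bond, and O8-C5 rises to a double bond. Does any hydrogen change its carbon? None does: the two sides are isomers.

What is new on the right, in `C/[CH:9]=[CH:3]/[C:5](=[O:8])C1CCC1`? The oxygen ring has opened to a chain with a ketone at C5, and C3 and C9 now carry a double bond, drawn trans, with the methyl group on C9 opposite the carbonyl carbon.

Geometries from B3LYP-D3(BJ)/def2-SVP; on them electronic energies in the gas phase, barriers from the reactant at its lowest located minimum. -0.5 kcal/mol: by so much this step's barrier moves from B3LYP/def2-SVP, 25.2 kcal/mol, to B3LYP-D3(BJ)/def2-SVP, 24.7 kcal/mol. The class's own record, 206 steps computed alike: a median move of -0.5 kcal/mol, eight of ten from -0.9 kcal/mol to 0.0 kcal/mol: this step lies inside that span. The class's median move, -0.5 kcal/mol, is small: what counts on a next step of this class computed alike is the allowance: the barrier at B3LYP/def2-SVP with the median added came within 0.5 kcal/mol of the barrier at B3LYP-D3(BJ)/def2-SVP in eight of ten or more of these steps. For this step too the sum came within the allowance: 24.7 kcal/mol, 0.0 kcal/mol from its barrier at B3LYP-D3(BJ)/def2-SVP.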